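The question: in the step `O=C[C:7]#[C:8][CH2:4][O:2][CH:6]=[CH2:5]>>O=C[C:7]([CH2:5][CH:6]=[O:2])=[C:8]=[CH2:4]`, which bonds change between which atoms, and what barrier does the calculation give for it? C5-C7 has to be made and O2-C4 has to be broken. As drawn, from left to right, this step is a propargyl Claisen-type [3,3]-sigmatropic rearrangement to an allene.

The reactant, `[CH2:5]=[CH:6][O:2][CH2:4][C:8]#[C:7]C=O`, is an open chain with no ring. Its triple bond joins C7 and C8. C7 carries a formyl group, and neither the carbon nor the oxygen of that group is a reacting atom. C8 is bonded to the methylene carbon C4, and C4 to the ether oxygen O2. O2 is bonded in turn to C6, which bears one hydrogen and is double-bonded to the terminal methylene carbon C5. The reacting atoms thus run along the chain from C7 through C8, C4, O2 and C6 to C5.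

The new bond C5-C7 joins the two ends of that run, and the O2-C4 bond is lost. At the saddle point C7, C8, C4, O2, C6 and C5 form a ring of six atoms. Four further bonds change order in the same step. C6-O2 rises to a double bond. C5-C6 drops to a single bond. C4-C8 rises to a double bond. C8-C7, drawn triple in the reactant, drops to a double bond.

The product, `[CH2:4]=[C:8]=[C:7](C=O)[CH2:5][CH:6]=[O:2]`, is an open chain with an allene unit and two aldehyde groups. C6 now bears the new aldehyde oxygen O2, C7 bears the methylene carbon C5 beside its formyl group, and C4 is the terminal methylene carbon of the allene unit. Barriers from the reactant at its lowest located minimum, in electronic energy, in the gas phase, on geometries optimised at B3LYP-D3(BJ)/def2-SVP. From B3LYP-D3(BJ)/def2-SVP to ωB97M-V/def2-TZVP this step's barrier goes from 21.9 kcal/mol to 26.0 kcal/mol: by +4.1 kcal/mol. Its class, 112 steps computed alike, has a median of +4.7 kcal/mol for that change, with eight of ten from +4.0 kcal/mol to +6.5 kcal/mol: this step lies inside that span. Add the class's median to a barrier at B3LYP-D3(BJ)/def2-SVP: in eight of ten or more of these steps the sum lay within 1.8 kcal/mol of the barrier at ωB97M-V/def2-TZVP; on a next step of the class allow for as much. This step's own sum, 26.6 kcal/mol, misses its barrier at ωB97M-V/def2-TZVP by 0.6 kcal/mol: within the allowance.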